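The groups on and next to the reacting atoms can be read directly from the reaction as drawn: `N#Cc1ccc([C:2]2=[C:7](C#N)[C@@H:4]3O[C@H:9]2[CH:6]=[CH:3]3)cc1>>N#Cc1ccc([C:2]#[C:7]C#N)cc1.o1[cH:9][cH:6][cH:3][cH:4]1`. C2 carries a phenyl ring, and that ring bears a cyano group para to C2. C7 carries a cyano group directly. These two carbons are joined by a double bond in the reactant, and neither holds a hydrogen. C4 and C9 are the bridgehead carbons: each carries one hydrogen and is bonded to the bridging oxygen. C4 is also bonded to C7 and C3, and C9 to C2 and C6. C3 and C6 are joined by the second double bond of the reactant, and each carries one hydrogen and no other group. The reactant `N#C[C:7]1=[C:2](c2ccc(C#N)cc2)[C@@H:9]2[CH:6]=[CH:3][C@H:4]1O2` thus has three bridges between C4 and C9: the oxygen atom, the pair C2 and C7, and the pair C3 and C6. Going around the carbon skeleton, C2, C7, C4, C3, C6 and C9 make up a six-membered ring, and the oxygen spans it to give two five-membered rings.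

The step drawn here, read from left to right, is a retro-Diels-Alder loss of an alkyne from a 7-oxanorbornadiene to a furan.

Two bonds break in this direction, C9-C2 and C4-C7, and these are the two bonds that tie the pair C2 and C7 to the bridgeheads. C9-C2 joins the bridgehead C9 to the carbon with the aryl group. C4-C7 joins the bridgehead C4 to the carbon with the cyano group. The two breaking bonds therefore have different groups at one end, whereas their bridgehead ends carry the same set of neighbours: one hydrogen, the oxygen and one ring carbon. The other changes are changes of bond order. C7-C2, drawn double in the reactant, rises to a triple bond, and this gives the alkyne `N#C[C:7]#[C:2]c1ccc(C#N)cc1`, with the aryl group on C2 and the cyano group on C7. In the other fragment, C9-C6 rises to a double bond, C3-C4 rises to a double bond, and C6-C3 drops to a single bond. The oxygen stays bonded to C4 and C9, and with C9, C6, C3 and C4 it makes up the furan `c1ccoc1`; each of its four carbons carries one hydrogen, as it does in the reactant.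

A bond's progress is the share made of its change in Wiberg bond order from end to end of the path; the energies, electronic, in the gas phase, at B3LYP-D3(BJ)/def2-SVP, count from the minimum at the reactant end of the path. The step has a barrier of 32.7 kcal/mol and a reaction energy of +7.6 kcal/mol. At the saddle point C9-C2 measures 2.06 Å (bond order 0.44) and C4-C7 measures 2.27 Å (bond order 0.31). There the two breaking bonds have come 60% of their way on the mean; in its class, 90 steps computed alike, the median is 60% and eight of ten lie between 59% and 62%: this step lies at that median. Halved at the median of their reaction energies, +11.2 kcal/mol, these steps show a median of 60% at the saddle points of the less uphill half and of 61% in the other half: within a point of each other: in this class the two halves do not part; this step is of the less uphill half. Beside two other classes computed alike, from the most downhill on, each with its median reaction energy and the median of how far the bonds have come at its saddle points: 223 steps of the kind a 1,3-dipolar cycloaddition of a nitrone to an alkyne: -43.3 kcal/mol, 31%; 94 steps of the kind a six-electron ring closure of a dienylketene to a cyclohexa-2,4-dienone: -28.2 kcal/mol, 28%; this step's own class, 90 steps: +11.2 kcal/mol, 60%. A next step of this step's class has 2 points to allow for around the class's median: eight of ten or more of its steps keep within that.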